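`C/[N:7]=[CH:5]/[C:4](C1CCC1)=[C:2](/C)[CH3:1]`

C1 is a methyl carbon on C2, and C2 bears a second methyl group. C4 is joined to C2 by a double bond and carries a cyclobutyl group. C5 stands next to C4, bears one hydrogen and is double-bonded to N7, which carries a methyl group. The step as drawn is `C/[N:7]=[CH:5]/[C:4](C1CCC1)=[C:2](/C)[CH3:1]>>C[NH:7]/[CH:5]=[C:4](/C1CCC1)[C:2](C)=[CH2:1]`.

The step drawn here, read from left to right, is a [1,5] sigmatropic shift of hydrogen from a methyl group, cis to the imine carbon and facing the lone pair of nitrogen, to the nitrogen of a 1-azadiene, giving a dienamine.

H1 is the atom that moves: H1-N7 forms and H1-C1 breaks. In the drawing, C1-C2 rises to a double bond and C4-C5 rises to a double bond. C2-C4 drops to a single bond and C5-N7 drops to a single bond.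

From the structures one would expect a concerted shift in which the hydrogen is never free. The forecaster pictured a single transition state with no intermediate. It reasoned that the lengthening of the carbon-hydrogen bond and the shortening of the nitrogen-hydrogen bond would be one motion, so that the two bonds would change together. The hydrogen should sit roughly midway between C1 and N7 at the saddle point, which would make the transition state central. The forecaster argued that a nitrogen end would accept the hydrogen better than a carbon end, and that the barrier should lie beneath the value for all-carbon shifts. It reasoned that the stretched carbon-hydrogen bond would still cost energy at the saddle point.

For the energies along the way, unless something else is named, barriers are counted from the minimum at the reactant end of the path and given in electronic energy, in the gas phase, at B3LYP-D3(BJ)/def2-SVP. For the bonds, by bond order is meant the Wiberg bond order in the IAO basis, by charge the IAO charge. The two to read are H1-N7 and H1-C1. At 6% of the stretch of the path in which the bonds change, the electronic energy at B3LYP-D3(BJ)/def2-SVP in the gas phase is 9.1 kcal/mol above the minimum at the reactant end of the path, with H1-N7 at 1.91 Å (bond order 0.06), H1-C1 at 1.10 Å (0.88).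

Where does the transition state lie? 47% of the stretch of the path in which the bonds change lies before the transition state. The blind forecast that the transition state would be central holds: judged by how far the bond changes have come at the transition state, 52% on average (under 40% early, over 60% late), the transition state is central; the per cent of the stretch says where it lies on the way, which is another measure.

How high is the climb? It comes out as a 27.7 kcal/mol barrier at ωB97M-V/def2-TZVP//B3LYP-D3(BJ)/def2-SVP in the gas phase, in electronic energy, above the minimum at the reactant end of the path. Next comes a 23.8 kcal/mol barrier at B3LYP-D3(BJ)/def2-SVP in the gas phase, in electronic energy, above the minimum at the reactant end of the path. The blind forecast of 33.0 kcal/mol for the barrier in electronic energy above the minimum at the reactant end of the path at B3LYP-D3(BJ)/def2-SVP in the gas phase proved 9.2 kcal/mol too high.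

Do H1-C1 and H1-N7 change together or one after the other? At the transition state, H1-C1 and H1-N7 are about equally far along. Along the stretch, H1-C1 is half changed at 45% of the stretch of the path in which the bonds change. Likewise, H1-N7 is half changed at 47% of that stretch. Concerning the sequence, the blind forecast that the two bonds would change together along the path is left without a verdict here.

As for the shape of the path, the forecast that the path would run in one stage holds: the path runs in one stage.

Beyond the transition state, H1 still lies between the same atoms, N7 and C1. At 74% of the stretch of the path in which the bonds change, the electronic energy at B3LYP-D3(BJ)/def2-SVP in the gas phase is 13.6 kcal/mol above the minimum at the reactant end of the path, with H1-N7 at 1.04 Å (bond order 0.78), H1-C1 at 1.76 Å (0.11). From the point at 74% of that stretch the energy has 12.1 kcal/mol yet to fall to the minimum at the product end of the path. The calculation gives a reaction energy of 1.5 kcal/mol at B3LYP-D3(BJ)/def2-SVP in the gas phase, in electronic energy, between the minima at the two ends of the path.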